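The question is how high the barrier of the step `O=C1CC[N+:2](=[CH2:1])[N-:8]1.C[C:9](C1CC1)=[CH2:3]>>C[C@@:9]1(C2CC2)[CH2:1][N:2]2CCC(=O)[N:8]2[CH2:3]1` stands and what its transition state looks like.

The forecaster thought that the methyl and cyclopropyl groups on C9 would push electron density into the double bond. As drawn, from left to right, this step is a 1,3-dipolar cycloaddition of an azomethine imine to an alkene. Partner A is `[CH2:1]=[N+:2]1CCC(=O)[N-:8]1`, which bears C1, N2 and N8, and partner B is `[CH2:3]=[C:9](C)C1CC1`, which bears C3 and C9.

Partner A is built on a five-membered ring that holds a carbonyl group and two methylene groups beside its two nitrogens. N2 bears the formal positive charge and a double bond out of the ring to the methylene carbon C1. N8 bears the formal negative charge and is joined to the carbonyl carbon. In partner B, C9 carries a methyl group and a cyclopropyl group and is double-bonded to the terminal methylene carbon C3. Two bonds must form, C1-C9 and N8-C3. C1-N2 drops to a single bond and C9-C3 drops to a single bond. In the product a second five-membered ring shares the nitrogen pair with the first.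

The forecaster reasoned that the main orbital interaction would run from the filled orbital of partner A to the empty orbital of partner B. The filled orbital was expected to be concentrated on N8, and the larger lobe of the empty one was expected to sit on C3, though this last premise is probably mistaken, since donor groups on C9 usually put that lobe on C9 itself. The forecaster concluded that N8-C3 would be the tighter forming bond at the transition state. C1-C9 was expected to stay long because the orbital match at C9 would, on the same premise, be weaker and C9 would end up quaternary. The forecaster argued that the carbonyl group would stabilise the dipole and that no withdrawing group would activate the alkene. It concluded that the barrier should stand above that of a push-pull pairing and well below that of an unreactive pair. The forecaster judged that little of the final bonding would exist at the saddle point. It concluded that both partners should still look close to their isolated forms and that the transition state should be early.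

Energies come under one convention: unless the sentence names something else, read every energy as electronic energy at ωB97M-V/def2-TZVP on geometries from B3LYP-D3(BJ)/def2-SVP in the gas phase and every barrier as measured from the separated molecules. For the height of the climb, the barrier in electronic energy above the separated molecules in the gas phase, always with the saddle point and the minima on both sides as optimised at B3LYP-D3(BJ)/def2-SVP, comes to 9.0 kcal/mol at B3LYP-D3(BJ)/def2-SVP, 12.1 kcal/mol at M06-2X/6-311+G(d,p), 11.5 kcal/mol at PBE0-D3(BJ)/def2-TZVP, 12.8 kcal/mol at ωB97X-D/6-311+G(d,p) and 13.7 kcal/mol at ωB97M-V/def2-TZVP. The blind forecast of 17.5 kcal/mol for the barrier in electronic energy above the separated molecules at ωB97M-V/def2-TZVP//B3LYP-D3(BJ)/def2-SVP in the gas phase turned out 3.8 kcal/mol too high.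

Two numbers concern a surrounding medium. At B3LYP-D3(BJ)/def2-SVP, in electronic energy, the SMD (solvation model based on density) continuum model of toluene in place of the gas phase raises the barrier, counted from the separated molecules, by 2.2 kcal/mol. At B3LYP-D3(BJ)/def2-SVP, in electronic energy, the SMD (solvation model based on density) continuum model of acetonitrile in place of the gas phase raises the barrier, counted from the separated molecules, by 4.1 kcal/mol.

Across the full step the calculation arrives at a -43.5 kcal/mol reaction energy between the separate, relaxed molecules of the two sides, in electronic energy at ωB97M-V/def2-TZVP//B3LYP-D3(BJ)/def2-SVP in the gas phase. Along the way the path has a single stage, and the saddle point carries a single imaginary frequency of 390i cm-1.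

The optimised structure has C1-C9 at 2.16 Å at the transition state. The forecast of 2.55 Å for C1-C9 turned out 0.39 Å too long. The other forming bond appears at N8-C3 at 2.21 Å. The forecast of 2.12 Å for N8-C3 turned out 0.09 Å too short, which counts as a hit. The product has C1-C9 at 1.56 Å at the product end of the path and N8-C3 at 1.44 Å.

How far the bonds have come needs one definition: bond orders are Wiberg bond orders in the IAO basis and charges are IAO charges, at B3LYP-D3(BJ)/def2-SVP. The forming bonds stand as C1-C9 with a bond order of 0.40 at the transition state and N8-C3 with a bond order of 0.34. The guess that N8-C3 would be the tighter forming bond did not hold. The two bonds that were double in the drawing stand as C1-N2 with a bond order of 1.35 and C9-C3 with a bond order of 1.46.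

Next, the charges. At the carbon end of partner A the path runs from a charge of -0.24 e on C1 at the reactant end of the path to a charge of -0.17 e on C1 at the transition state. At its nitrogen end the path runs from a charge of -0.34 e on N8 at the reactant end of the path to a charge of -0.28 e on N8 at the transition state. On partner B the substituted carbon goes from a charge of 0.04 e on C9 at the reactant end of the path to a charge of -0.01 e on C9 at the transition state. Its methylene partner goes from a charge of -0.34 e on C3 at the reactant end of the path to a charge of -0.24 e on C3 at the transition state.

Of the stretching of the two forming bonds in the imaginary mode, C1-C9 makes up 65%. The structure also carries a synchronicity of 0.90 at the transition state. C1-C9 has covered 41% of the way to its product bond order at the transition state, and N8-C3 has covered 34% of the way to its product bond order. The two forming bonds have made 38% of their change in bond order on average. On the look of the transition state, the blind forecast that the transition state would be early holds: this is an early transition state.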